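`CS[C:7](=[S:6])[O:9][c:2]1ccc(C2CC2)cc1`

A: Start with what sits on the reacting atoms. C7 carries three neighbours: the sulfur S6, the oxygen O9 and a methylthio group. O9 links C7 to C2, a carbon of the benzene ring, and a cyclopropyl group stands on the ring carbon across from C2.

B: Draw the step for me.

A: Here it is: `CS[C:7](=[S:6])[O:9][c:2]1ccc(C2CC2)cc1>>CS[C:7]([S:6][c:2]1ccc(C2CC2)cc1)=[O:9]`.

B: Which bonds have to change?

A: C2-O9 breaks and C2-S6 forms. On C7, the drawing also moves the double bond: C7-S6 drops to a single bond and O9-C7 rises to a double bond.

B: What do we call this step?

A: As drawn, from left to right, this step is a 1,3 shift of an aryl group from oxygen to sulfur in O-aryl thiono compounds.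

B: And the groups around those atoms stay where they are?

A: As drawn, yes. The methylthio group stays on C7 and the cyclopropyl group stays on its ring carbon. The benzene ring keeps its six atoms and the cyclopropyl ring its three.

B: So what is open is the height of the path, the place of its transition state and the state of the bonds at that place. On what terms do we follow it?

A: Here the level is B3LYP-D3(BJ)/def2-SVP in the gas phase, energies are told in electronic energy and a barrier is measured from the minimum at the reactant end of the path, save where something else is named. For the bonds, bond orders are Wiberg bond orders in the IAO basis and charges are IAO charges.

B: Then take C2 and look at its distances to S6 and O9 on the way up.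

A: In the calculation, at 25% of the stretch of the path in which the bonds change, the electronic energy at B3LYP-D3(BJ)/def2-SVP in the gas phase is 32.4 kcal/mol above the minimum at the reactant end of the path, with C2-S6 at 2.45 Å (bond order 0.20), C2-O9 at 1.66 Å (0.72).

B: How high is the top of the path?

A: The calculation finds a 41.1 kcal/mol barrier above the minimum at the reactant end of the path, in electronic energy at B3LYP-D3(BJ)/def2-SVP in the gas phase. Beside it stands a 42.7 kcal/mol barrier above the minimum at the reactant end of the path, in electronic energy at ωB97M-V/def2-TZVP//B3LYP-D3(BJ)/def2-SVP in the gas phase.

B: Where does the transition state lie?

A: 47% of the stretch of the path in which the bonds change lies before the transition state.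

B: And how far have C2-S6 and C2-O9 changed in bond order at that point?

A: At the transition state the two forming and breaking bonds stand, on average, at 53% of their change in bond order; under 40% counts as early and over 60% as late, so it is central; the per cent of the stretch measures something else, the place on the way.

B: Beyond the transition state, what stands at C2, between S6 and O9?

A: Along the path, at 75% of the stretch of the path in which the bonds change, the electronic energy at B3LYP-D3(BJ)/def2-SVP in the gas phase is 29.4 kcal/mol above the minimum at the reactant end of the path, with C2-S6 at 2.15 Å (bond order 0.84), C2-O9 at 2.13 Å (0.10). From the point at 75% of that stretch the energy has 43.0 kcal/mol yet to fall to the minimum at the product end of the path. The calculation gives a -13.6 kcal/mol reaction energy between the minima at the two ends of the path, in electronic energy at B3LYP-D3(BJ)/def2-SVP in the gas phase.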